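Notes to self: start with the groups around the reacting atoms in `CC(C)(C)O[C@H:1]1[CH:7]=[CH:3][CH2:6][S:5]1(=O)=O>>CC(C)(C)O/[CH:1]=[CH:7]\[CH:3]=[CH2:6].O=[S:5]=O`. C1 carries a tert-butoxy group through its oxygen, plus one hydrogen, and S5, right next to it, carries two oxo oxygens. As drawn, from left to right, this step is a cheletropic loss of sulfur dioxide from a 3-sulfolene to a diene.

The reactant is a five-membered ring with one sulfur and four carbons. Walking around it gives S5, C1, C7, C3, C6 and back to S5. C1 is the one stereocentre, drawn with a defined configuration, and its four neighbours are S5, C7, the ether oxygen and its hydrogen. C7 and C3 carry one hydrogen each and share the ring's double bond. C6 is a methylene group between C3 and S5. So the two carbons on sulfur differ: C1 bears the ether oxygen, while C6 bears two hydrogens. Nothing changes inside the tert-butyl group, and the ether oxygen stays on C1.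

Now the bonds. C1-S5 breaks and C6-S5 breaks, so S5 leaves with its two oxygens as a separate molecule and the ring is gone. C1-C7 rises to a double bond, C3-C6 rises to a double bond, and C7-C3 drops to a single bond. What is new in the open chain: C1 is no longer a stereocentre and bears the ether oxygen and one hydrogen on a double bond, C6 is a terminal methylene, and the oxygen and C3 are drawn on the same side of C1-C7.

Counted from the reactant at its lowest located minimum: electronic energies, gas phase, geometries from B3LYP-D3(BJ)/def2-SVP throughout. +5.0 kcal/mol: by so much this step's barrier moves from B3LYP-D3(BJ)/def2-SVP, 14.5 kcal/mol, to B3LYP-D3(BJ)/def2-TZVP, 19.5 kcal/mol. Its class, 477 steps computed alike, has a median of +5.2 kcal/mol for that change, with eight of ten from +3.7 kcal/mol to +6.3 kcal/mol: this step lies inside that span. What to allow for on a next step of this class computed alike: 1.5 kcal/mol around the barrier at B3LYP-D3(BJ)/def2-SVP with the class's median added, as in eight of ten or more of these steps. Tried on this step: 19.7 kcal/mol expected, 19.5 kcal/mol found at B3LYP-D3(BJ)/def2-TZVP: off by 0.2 kcal/mol, inside the allowance. With the geometries unchanged, a better level, ωB97M-V/def2-TZVP, gives this step a barrier of 27.7 kcal/mol.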